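The two reactants are `[CH:2]#[N+:8][O-:1]` and `COC(=O)[C:6](CO)=[CH2:5]`. In the first, three atoms stand in a row: the carbon C2, which bears one hydrogen, the nitrogen N8 with a formal positive charge, and the oxygen O1 with a formal negative charge. In the second, the reacting atoms are the two carbons of a double bond. C5 is an unsubstituted methylene end. C6 carries two groups, a methyl ester and a hydroxymethyl group, and bears no hydrogen.

The product `COC(=O)[C@@:6]1(CO)[O:1][N:8]=[CH:2][CH2:5]1` shows what has to happen. C2-C5 forms and O1-C6 forms, so a ring closes. The drawn product ring contains O1, N8, C2, C5 and C6. The oxygen end has gone to the substituted carbon and the carbon end to the methylene. C2-N8 drops to a double bond, and C5-C6 drops to a single bond. C6 now holds four different substituents and is a stereocentre. At the saddle point the reacting atoms form a ring of five atoms, and the ester carbonyl group is s-cis to the reacting C5-C6 double bond.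

The saddle point and the minima on both sides were optimised at B3LYP-D3(BJ)/def2-SVP; each other level enters as a single point on those geometries. What is open is a matter of numbers. How high is the barrier at the level of the geometries? What does each of the other levels give for it, and for the reaction energy? By how much does each differ from the starting value?

For the energies a convention is needed: the level is B3LYP-D3(BJ)/def2-SVP in the gas phase and the energies are given in electronic energy, unless something else is named; a barrier is counted from the separated molecules. In the calculation, on the geometries optimised at B3LYP-D3(BJ)/def2-SVP, the saddle point's and those of the minima on both sides, the barrier in electronic energy above the separated molecules in the gas phase comes to 6.2 kcal/mol at B3LYP-D3(BJ)/def2-SVP, 4.9 kcal/mol at B3LYP-D3(BJ)/6-31G(d), 9.3 kcal/mol at B3LYP-D3(BJ)/def2-TZVP, 9.4 kcal/mol at M06-2X/6-31G(d), 6.4 kcal/mol at PBE0-D3(BJ)/def2-SVP and 10.0 kcal/mol at ωB97X-D/def2-SVP.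

The reaction energies are taken in the same order of levels. The level of the geometries yields a reaction energy of -43.1 kcal/mol in electronic energy between the separate, relaxed molecules of the two sides at B3LYP-D3(BJ)/def2-SVP in the gas phase. With the second basis set the result is a reaction energy of -47.7 kcal/mol in electronic energy between the separate, relaxed molecules of the two sides at B3LYP-D3(BJ)/6-31G(d)//B3LYP-D3(BJ)/def2-SVP in the gas phase. With the third it is a reaction energy of -38.6 kcal/mol in electronic energy between the separate, relaxed molecules of the two sides at B3LYP-D3(BJ)/def2-TZVP//B3LYP-D3(BJ)/def2-SVP in the gas phase. Next comes a reaction energy of -54.2 kcal/mol in electronic energy between the separate, relaxed molecules of the two sides at M06-2X/6-31G(d)//B3LYP-D3(BJ)/def2-SVP in the gas phase. Then stands a reaction energy of -49.9 kcal/mol in electronic energy between the separate, relaxed molecules of the two sides at PBE0-D3(BJ)/def2-SVP//B3LYP-D3(BJ)/def2-SVP in the gas phase. The final entry is a reaction energy of -49.4 kcal/mol in electronic energy between the separate, relaxed molecules of the two sides at ωB97X-D/def2-SVP//B3LYP-D3(BJ)/def2-SVP in the gas phase.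

There remain the shifts of the barrier against the level of the geometries. In electronic energy in the gas phase, the change from B3LYP-D3(BJ)/def2-SVP to B3LYP-D3(BJ)/6-31G(d)//B3LYP-D3(BJ)/def2-SVP lowers the barrier, counted from the separated molecules, by 1.3 kcal/mol. In electronic energy in the gas phase, the change from B3LYP-D3(BJ)/def2-SVP to B3LYP-D3(BJ)/def2-TZVP//B3LYP-D3(BJ)/def2-SVP raises the barrier, counted from the separated molecules, by 3.1 kcal/mol. In electronic energy in the gas phase, the change from B3LYP-D3(BJ)/def2-SVP to M06-2X/6-31G(d)//B3LYP-D3(BJ)/def2-SVP raises the barrier, counted from the separated molecules, by 3.2 kcal/mol. In electronic energy in the gas phase, the change from B3LYP-D3(BJ)/def2-SVP to PBE0-D3(BJ)/def2-SVP//B3LYP-D3(BJ)/def2-SVP moves the barrier, counted from the separated molecules, by 0.2 kcal/mol, which counts as about the same. In electronic energy in the gas phase, the change from B3LYP-D3(BJ)/def2-SVP to ωB97X-D/def2-SVP//B3LYP-D3(BJ)/def2-SVP raises the barrier, counted from the separated molecules, by 3.9 kcal/mol. Outside that comparison, ωB97M-V/def2-TZVP, which benchmarks usually find more accurate, gives this step a reaction energy of -49.3 kcal/mol on the same geometries.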